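`[N-:3]=[N+:8]=[O:4].COC[CH:2]=[C:5](C)C>>COC[C@@H:2]1[O:4][N:8]=[N:3][C:5]1(C)C`

`[N-:3]=[N+:8]=[O:4].CC(C)(C)[CH:2]=[C:5](C)C>>CC(C)(C)[C@H:2]1[O:4][N:8]=[N:3][C:5]1(C)C`

As drawn, from left to right, either reaction is a 1,3-dipolar cycloaddition of nitrous oxide to an alkene.

The one change between the two structures is the group on C2: a methoxymethyl group in the methoxymethyl member, a tert-butyl group in the tert-butyl member. That group is attached directly to C2, an atom that gains a new bond in the reaction. In the methoxymethyl member, a methylene carbon stands on C2, then an ether oxygen, then a methyl group. In the tert-butyl member, a carbon on C2 carries three methyl groups. Everything else is common to both members. Nitrous oxide is a chain of three atoms, with N8 in the middle bearing a formal positive charge, N3 at one end bearing a formal negative charge, and O4 at the other end. Each alkene has its double bond between C2 and C5; C2 also holds one hydrogen, and C5 holds two methyl groups. Two bonds form, O4-C2 and N3-C5. No bond breaks as drawn. C2-C5 drops to a single bond, and O4-N8 drops to a single bond. Each product is a five-membered ring of C2, O4, N8, N3 and C5, with a double bond between N3 and N8, the member's own group on C2 and two methyl groups on C5.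

A barrier means, for both members, the height above the separated molecules; electronic energy and the level B3LYP-D3(BJ)/def2-SVP apply to every barrier here; a gap is called only where it is larger than 1.0 kcal/mol; one set of geometries, from the gas phase, serves both media. In the gas phase the calculation gives 23.5 kcal/mol for the methoxymethyl member and 22.5 kcal/mol for the tert-butyl member, a gap of 1.0 kcal/mol: too close to call. The methoxymethyl member's barrier stands at 23.8 kcal/mol and the tert-butyl member's at 22.6 kcal/mol in a conductor-like polarizable continuum model of toluene; the tert-butyl member's is the lower by 1.2 kcal/mol. The change from the gas phase to the conductor-like model of toluene moves the methoxymethyl member's barrier by +0.3 kcal/mol and the tert-butyl member's by +0.1 kcal/mol; with its sign, as the tert-butyl member's barrier less the methoxymethyl member's, the gap reads -1.0 kcal/mol and then -1.2 kcal/mol: a move of 0.2 kcal/mol. Taking the counted pairs of the class together, 214 pairs of 201 reactions, a gap moves by 0.2 kcal/mol in the median where a barrier moves by 0.2 kcal/mol (sizes alone), and by 0.5 kcal/mol or less in eight pairs of ten; 120 of the pairs have a gap that is called in the gas phase: in the conductor-like model of toluene the order is kept in 114 of these, turned round in none and too close to call in 6; this pair is one of those counted. For a further pair of this class, what the gap is in the gas phase serves as the estimate in the conductor-like model of toluene, and eight of ten stay within 0.5 kcal/mol of that; the barriers themselves move no further in this class: 0.2 kcal/mol in the median against 0.2 kcal/mol; these numbers leave aside how near the continuum model comes to the truth. Here the gap moves by 0.2 kcal/mol, which is within the allowance of 0.5 kcal/mol; too close to call in the gas phase, the pair's order is called in the conductor-like model of toluene: the tert-butyl member has the lower barrier.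

How often such an estimate holds was counted on some computed cases of the class; for further cases it may hold less often.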